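`C1COC(/[CH:3]=[S+:9]/[O-:6])O1.FC(F)(F)[C:5]#[CH:8]`

The ring of atoms in which the bonds change has five members: C3, S9 and O6 of one molecule, C5 and C8 of the other. The sulfur compound `C1COC(/[CH:3]=[S+:9]/[O-:6])O1` is a chain of three reacting atoms: C3 is double-bonded to S9, and S9 is single-bonded to O6. As drawn, S9 carries a positive formal charge and O6 a negative one. C3 bears one hydrogen and a dioxolane ring, attached through the ring carbon that stands between the two ring oxygens; across the C3-S9 double bond this group is drawn trans to O6. The other reactant, `FC(F)(F)[C:5]#[CH:8]`, has a triple bond between C5 and C8. C8 is the terminal carbon and carries one hydrogen, and C5 carries the trifluoromethyl group.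

The two ends of the chain join the two ends of the triple bond: C3-C5 forms between the carbon end of the chain and the carbon bearing the trifluoromethyl group, and O6-C8 forms between the oxygen end and the terminal carbon. C3-S9 drops to a single bond, and C5-C8 drops to a double bond. The product is `FC(F)(F)[C:5]1=[CH:8][O:6][S:9][C@H:3]1C1OCCO1`, and it carries no formal charges. Its new ring has five members: one oxygen, one sulfur and three carbons. Going round this ring, O6 is bonded to S9, S9 to C3, C3 to C5, C5 to C8, and C8 back to O6. The trifluoromethyl group stays on C5, and C8 keeps its hydrogen. C3 keeps its hydrogen and the intact dioxolane ring, and it is drawn as a stereocentre between S9 and C5. The two substituents therefore stand on neighbouring ring atoms, C3 and C5.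

For this reaction's class there is a card, counted over 49 reactions that we computed ourselves; as drawn, each is a 1,3-dipolar cycloaddition of a sulfine (a thiocarbonyl oxide) to an alkyne, and each has a path that joins its two ends; all of them are computed here along the path that bonds the substituted carbon of the alkyne to the carbon end of the dipole, and vary in the group trans to the oxygen on the thiocarbonyl S-oxide's hydrogen-bearing carbon and in the group on the triple bond. Energies are electronic energies at ωB97M-V/def2-TZVP//B3LYP-D3(BJ)/def2-SVP in the gas phase; a barrier counts from the separated molecules. The card's median barrier is 16.8 kcal/mol, and eight of ten of its barriers lie between 14.8 kcal/mol and 23.4 kcal/mol. As an estimate for a member left out, the median of the others has a mean absolute error of 2.6 kcal/mol; for 53% of the members it lies within two kcal/mol. The card's estimate for this reaction, made without it, comes to 16.9 kcal/mol. Computed for this reaction itself, the barrier is 16.8 kcal/mol. This barrier lies inside the span in which eight of ten of the card's barriers lie. The estimate missed by 0.1 kcal/mol, too high; that is smaller than the card's mean error of 2.6 kcal/mol. At the saddle point, for C3-C5 eight of ten of the card's reactions have 2.29 Å to 2.43 Å, the card estimates 2.35 Å, and the calculation gives 2.31 Å; for O6-C8 eight of ten of the card's reactions have 1.92 Å to 2.09 Å, the card estimates 2.02 Å, and the calculation gives 2.05 Å. Judged by how far the bond changes have come, the transition state is early.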